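How much bond change does this step need before it is over the top? The step as drawn: `FC(F)(F)[C:2](C(F)(F)F)=[O+:8][O-:4].COC(C[OH:9])OC>>COC(C[O:9][C:2](C(F)(F)F)(C(F)(F)F)[O:8][OH:4])OC`. The step drawn here, read from left to right, is an addition of the O-H bond of a single water or alcohol molecule across a carbonyl oxide, computed in the gas phase. Partner A is `[O-:4][O+:8]=[C:2](C(F)(F)F)C(F)(F)F`, which bears C2, O4 and O8, and partner B is `COC(C[OH:9])OC`, which bears H9 and O9.

Start with the drawing. C2 carries two trifluoromethyl groups and a double bond to O8, which bears the formal plus charge, while O4 at the end of the chain bears the formal minus charge. In the other molecule, O9 is a hydroxyl oxygen on a methylene group, and the next carbon along holds two methoxy groups. Two bonds have to form, C2-O9 and O4-H9, and one has to break, O9-H9. In the product, C2-O8 drops to a single bond.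

Does the path stop at an intermediate between these two ends? The path runs in one stage. And is H9 still on O9 at the saddle point? The optimised structure has C2-O9 at 1.99 Å and O4-H9 at 1.56 Å and O9-H9 at 1.04 Å at the transition state. To put figures on the progress of each bond, note that the charges are IAO charges and the bond orders are of Wiberg's kind, in the IAO basis, at B3LYP-D3(BJ)/def2-SVP. The saddle point carries C2-O9 with a bond order of 0.34 at the transition state, O4-H9 with a bond order of 0.22 and O9-H9 with a bond order of 0.65. O4-H9 and O9-H9 are about equally far along at the transition state. The three forming and breaking bonds have made 27% of their change in bond order on average at the transition state, and the transition state is early.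

Which partner gives electrons? The frontier orbitals come first: the gap from the HOMO of partner A to the LUMO of partner B at B3LYP-D3(BJ)/def2-SVP, 9.3 eV, is larger than the gap from the HOMO of partner B to the LUMO of partner A at B3LYP-D3(BJ)/def2-SVP, 3.0 eV. Then the charges: O9 of partner B carries -0.52 e on O9 at the reactant end of the path and -0.44 e on O9 at the transition state. In partner A, O4 carries -0.41 e on O4 at the reactant end of the path and -0.45 e on O4 at the transition state.

What does it cost to bend each partner into shape, and how high is the climb? For the energies, the setting, unless another is named: electronic energy, ωB97X-D/def2-TZVP//B3LYP-D3(BJ)/def2-SVP, the gas phase, with a barrier measured from the complex of the two partners. On the bending, the electronic distortion energy of partner A at B3LYP-D3(BJ)/def2-SVP in the gas phase, 18.0 kcal/mol, is larger than that of partner B, 8.2 kcal/mol. Against that cost stands an electronic interaction energy of -36.2 kcal/mol between the two distorted partners at the transition state at B3LYP-D3(BJ)/def2-SVP in the gas phase. The climb itself comes out as a barrier of 6.2 kcal/mol at ωB97X-D/def2-TZVP//B3LYP-D3(BJ)/def2-SVP in the gas phase, in electronic energy, above the complex of the two partners.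

Where does the step end? Beyond the top, the calculation arrives at a -54.4 kcal/mol reaction energy at ωB97X-D/def2-TZVP//B3LYP-D3(BJ)/def2-SVP in the gas phase, in electronic energy, between the minima at the two ends of the path.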